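Notes to self on one shift along a six-carbon chain. The forecaster saw the two structures, the list of bonds that change, the level and the medium. It saw no energy, no length, no bond order and no charge from the calculation.

The reactant is `FC(F)(F)[C@H:5]([CH2:2][CH:8]=[CH2:3])[C:6](c1ccccc1)=[CH2:7]` and the product is `FC(F)(F)/[CH:5]=[C:6](/c1ccccc1)[CH2:7][CH2:3][CH:8]=[CH2:2]`. Reading the reactant along the chain: C3 is a methylene end, double-bonded to C8. C8 is joined to C2, and C2 is joined to C5. C5 carries a hydrogen and the trifluoromethyl group and is joined to C6. C6 carries the phenyl group and is double-bonded to C7, the other methylene end. From the two drawings, C2-C5 breaks and C3-C7 forms. C3-C8 drops to a single bond, and so does C6-C7. C8-C2 rises to a double bond, and so does C5-C6. The reacting atoms form a ring of six atoms, in a chair.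

The step drawn here, read from left to right, is a Cope rearrangement.

Now the reasoning from the structures alone. The forecaster reasoned that the double bond between C5 and C6 would be conjugated with the phenyl group. It judged the step to be clearly exothermic. Such a step should pull the transition state toward the reactant side. It concluded that the transition state would be early, with C2-C5 only moderately stretched and C3-C7 still long. The forecaster argued that the phenyl group on C6 would favour a tight transition state. That should keep both partial bonds fairly short. It reasoned that the trifluoromethyl group on C5 would stabilize only weakly and that it would slightly lengthen C2-C5. The forecaster concluded that C3-C7 would come out somewhat longer than C2-C5. The forecaster expected the phenyl group and a supposed gain of conjugation to bring the barrier down from that of the unsubstituted parent, but it was mistaken about that gain, since the phenyl group is already conjugated with the C6-C7 double bond in the reactant.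

On to the geometry, beginning with the new bond between the two methylene ends. The computed path closes with C3-C7 measuring 1.54 Å at the product end of the path. The optimised structure on the way there has C3-C7 measuring 1.77 Å at the transition state. The forecast of 2.15 Å for C3-C7 is 0.38 Å longer than the calculated value.

The bond that goes is the one joining C2 to C5, and the path opens with C2-C5 measuring 1.55 Å at the reactant end of the path. The saddle point of the path has C2-C5 measuring 1.83 Å at the transition state. The forecast of 2.00 Å for C2-C5 is 0.17 Å longer than the calculated value. The guess that C3-C7 would come out longer than C2-C5 does not hold: C3-C7 is the shorter of the two at the transition state.

On to the electrons. Charges are IAO charges and bond orders are Wiberg bond orders in the IAO basis, at B3LYP-D3(BJ)/def2-SVP. Take the four carbons at the ends of the two bonds in play, one at a time. For C3 the calculation has C3 with a charge of -0.29 e at the reactant end of the path and C3 with a charge of -0.24 e at the transition state. Its new partner C7 comes with C7 with a charge of -0.29 e at the reactant end of the path and C7 with a charge of -0.24 e at the transition state. On the breaking side, the computed values are C2 with a charge of -0.24 e at the reactant end of the path and C2 with a charge of -0.25 e at the transition state. The last of the four shows C5 with a charge of -0.14 e at the reactant end of the path and C5 with a charge of -0.16 e at the transition state.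

Now the ring bonds at the saddle point, in pairs. The forming and the breaking bond stand at C3-C7 with a bond order of 0.70 and C2-C5 with a bond order of 0.63. Along the stretch from C3 through C8 to C2 there is C3-C8 with a bond order of 1.29 beside C8-C2 with a bond order of 1.34. Along the stretch from C5 through C6 to C7 there is C5-C6 with a bond order of 1.26 beside C6-C7 with a bond order of 1.24.

How far along is each bond, then? C3-C7 has covered 71% of the way to its product bond order, while C2-C5 has covered 35% of the way to its product bond order. The two forming and breaking bonds have made 53% of their change in bond order on average, with a synchronicity of 0.66 at the transition state. As to the look of the saddle point as a whole, the blind forecast that the transition state would be early does not hold: the transition state is central. At the transition state, C3-C7 is further along than C2-C5, and along the path C3-C7 changes before C2-C5. The path has a single stage.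

That leaves the height of the climb. Unless something else is named, an energy here is an electronic energy at ωB97M-V/def2-TZVP on geometries from B3LYP-D3(BJ)/def2-SVP in the gas phase, and a barrier is counted from the reactant at its lowest located minimum. The calculation arrives at a 36.8 kcal/mol barrier in electronic energy above the reactant at its lowest located minimum at ωB97M-V/def2-TZVP//B3LYP-D3(BJ)/def2-SVP in the gas phase. The blind forecast of 28.0 kcal/mol for the barrier in electronic energy above the reactant at its lowest located minimum at ωB97M-V/def2-TZVP//B3LYP-D3(BJ)/def2-SVP in the gas phase lies 8.8 kcal/mol under the calculated value.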